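`COC(=O)[CH:9]=[N+:3]=[N-:5].FC(F)[C:7]#[CH:2]>>COC(=O)[C@@H:9]1[N:3]=[N:5][C:7](C(F)F)=[CH:2]1`

`[CH2:9]=[N+:3]=[N-:5].FC(F)[C:7]#[CH:2]>>FC(F)[C:7]1=[CH:2][CH2:9][N:3]=[N:5]1`

Read from left to right, both reactions drawn here are of one class: each is a 1,3-dipolar cycloaddition of a diazo compound to an alkyne.

The alkyne is the same in both reactions: `FC(F)[C:7]#[CH:2]`, whose triple bond joins C2, which bears a hydrogen atom, to C7, which bears the difluoromethyl group. The same chain of three atoms reacts in both diazo compounds: C9, N3 and N5 in a row, with a formal positive charge on N3 and a formal negative charge on N5. In each reaction two bonds form, C9-C2 and N5-C7, and no bond is drawn as breaking. C9-N3 drops to a single bond, and C2-C7 drops to a double bond. The diazo compound of the methoxycarbonyl member is methyl diazoacetate, in which C9 carries one hydrogen atom and the methoxycarbonyl group; that of the hydrogen member is diazomethane, in which C9 carries two hydrogen atoms. The one group changed from member to member, methoxycarbonyl or hydrogen, sits directly on C9, an atom that gains a bond. Each product is a neutral five-membered ring running through C9, N3, N5, C7 and C2, with the difluoromethyl group on C7. In the product of the methoxycarbonyl member C9 is a stereocentre; in that of the hydrogen member C9 is a methylene carbon.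

Every barrier below is an electronic energy in the gas phase; no lower barrier is named where the two lie within 1.0 kcal/mol; the energies at both levels rest on the geometries optimised at B3LYP-D3(BJ)/def2-SVP; for either member a barrier is the height above the separated molecules. At B3LYP-D3(BJ)/def2-SVP, the methoxycarbonyl member has a barrier of 12.7 kcal/mol and the hydrogen member one of 9.6 kcal/mol; the gap is 3.1 kcal/mol, and the lower barrier is the hydrogen member's. At ωB97M-V/def2-TZVP the calculation gives 16.1 kcal/mol for the methoxycarbonyl member and 12.8 kcal/mol for the hydrogen member; the hydrogen member's is the lower by 3.3 kcal/mol. Set against B3LYP-D3(BJ)/def2-SVP, ωB97M-V/def2-TZVP moves the methoxycarbonyl member's barrier by +3.4 kcal/mol and the hydrogen member's by +3.2 kcal/mol; with its sign, as the hydrogen member's barrier less the methoxycarbonyl member's, the gap reads -3.1 kcal/mol and then -3.3 kcal/mol: a move of 0.2 kcal/mol. Taking the counted pairs of the class together, 327 pairs of 313 reactions, the sizes of the moves have these medians: 3.5 kcal/mol for a barrier, 0.4 kcal/mol for a gap; for eight of ten gaps the move is 1.1 kcal/mol or less; 226 of the pairs have a gap that is called at B3LYP-D3(BJ)/def2-SVP: at ωB97M-V/def2-TZVP the order is kept in 209 of these, turned round in 4 and too close to call in 13; the count takes in this pair too. Should a further pair of this class come up, the estimate of the gap at ωB97M-V/def2-TZVP is the gap at B3LYP-D3(BJ)/def2-SVP, to within 1.1 kcal/mol in eight cases of ten; the barriers themselves move at least twice as far: 3.5 kcal/mol in the median against 0.4 kcal/mol; none of these numbers says how accurate either level is. This pair's gap moves by 0.2 kcal/mol, within the allowance of 1.1 kcal/mol; the order of the two holds, with the hydrogen member the lower at B3LYP-D3(BJ)/def2-SVP as at ωB97M-V/def2-TZVP.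

How often such an estimate holds was counted on some computed cases of the class; for further cases it may hold less often.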